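`[N-:2]=[N+:4]=[O:3].CC(C)OC(=O)[CH:5]=[CH2:8]`

The ring in which the bonds change has five atoms at the saddle point: O3, N4 and N2 from nitrous oxide, C5 and C8 from the alkene, in the reaction drawn as `[N-:2]=[N+:4]=[O:3].CC(C)OC(=O)[CH:5]=[CH2:8]>>CC(C)OC(=O)[C@H:5]1[O:3][N:4]=[N:2][CH2:8]1`.

As drawn, from left to right, this step is a 1,3-dipolar cycloaddition of nitrous oxide to an alkene.

On the left stand two molecules. Nitrous oxide, `[N-:2]=[N+:4]=[O:3]`, is a chain of three atoms with N4 in the middle. N2, at one end, carries the formal negative charge, N4 carries the formal positive charge, and O3, at the other end, is neutral as drawn. N4 is joined to each of its two neighbours by a double bond, and neither end carries any other group.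

The alkene is isopropyl acrylate, `CC(C)OC(=O)[CH:5]=[CH2:8]`. Its double bond runs between C5 and C8. C8 is a plain methylene end with two hydrogens. C5 has one hydrogen and carries the ester group directly: the carbonyl carbon of the ester is bonded to C5, and the isopropyl group sits on the ester's single-bonded oxygen.

On the right stands one molecule, `CC(C)OC(=O)[C@H:5]1[O:3][N:4]=[N:2][CH2:8]1`. It holds a five-membered ring of one oxygen, two nitrogens and two carbons, and reading round it goes from C5 to O3, N4, N2, C8 and back to C5.

Two bonds form. O3-C5 is a new bond that joins the oxygen end of nitrous oxide to the carbon bearing the ester group. N2-C8 is a new bond that joins the nitrogen end to the methylene carbon. O3-N4 drops to a single bond, and C5-C8 drops to a single bond. N2-N4 is drawn as a double bond on both sides of the arrow. The formal charges of the left side are absent on the right, and every atom of both reactants stays in the one product.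

C5 ends up with four different neighbours: its hydrogen, O3, C8 and the carbonyl carbon of the ester. The product is drawn with one configuration at that carbon. C8 keeps its two hydrogens and now has N2 as a neighbour. The ester group and its isopropyl group stay attached at C5 on both sides of the arrow.

Counted from the complex of the two partners, the energies are electronic, at B3LYP-D3(BJ)/def2-SVP in the gas phase; how far a bond has come is measured by the share made of its change in Wiberg bond order from end to end of the path. 28.0 kcal/mol is the barrier, +0.9 kcal/mol the reaction energy. The saddle point has O3-C5 at 2.11 Å (bond order 0.32) and N2-C8 at 1.92 Å (bond order 0.50). The 71 steps of its class, computed alike, have a median of 42% for how far the two forming bonds have come at the saddle point, and eight of ten lie between 39% and 46%; here it is 42% on the mean: this step lies inside that span. These steps split at their median reaction energy, +0.9 kcal/mol: the half with the lower reaction energies has its saddle points at a median of 40%, the other half at 44%: in this class the bonds have come less far at the saddle points of the steps with the lower reaction energies; this step is of the half with the lower reaction energies. Its class beside two others computed alike, in the order of their median reaction energies; each gives that median and the median of how far the bonds have come at the saddle points: 258 steps of the kind a 1,3-dipolar cycloaddition of an azomethine ylide to an alkene: -43.0 kcal/mol, 27%; 68 steps of the kind a [2+2] cycloaddition of two ketenes to a cyclobutane-1,3-dione: -27.8 kcal/mol, 39%; this step's own class, 71 steps: +0.9 kcal/mol, 42%. A next step of this step's class has 4 points to allow for around the class's median: eight of ten or more of its steps keep within that; less far the lower that next step's reaction energy. On the same geometries ωB97M-V/def2-TZVP gives this step a reaction energy of -5.2 kcal/mol. Whether the step is uphill or downhill therefore depends on the level. At ωB97M-V/def2-TZVP the median reaction energy for this step's class would be about -5 kcal/mol in place of +0.9 kcal/mol, so over half of the steps counted for it are downhill, not uphill.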